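We begin at the reactant end of the path, with every bond as the structures draw it. On the board we write the whole step: `C1CC1[N+:3](=[CH2:9])[O-:2].FC(F)(F)[N:6]=[CH2:8]>>FC(F)(F)[N:6]1[CH2:9][N:3](C2CC2)[O:2][CH2:8]1`. As drawn, from left to right, this step is a 1,3-dipolar cycloaddition of a nitrone to an imine.

Take the nitrone, `[CH2:9]=[N+:3]([O-:2])C1CC1`, slowly. C9 is a methylene end, joined to N3 by a double bond. N3 bears the formal plus charge and carries a three-membered carbon ring. It is also joined to O2, which bears the formal minus charge. C9, N3 and O2 make up the dipole, with N3 as its middle atom. The imine, `[CH2:8]=[N:6]C(F)(F)F`, has its methylene end at C8, joined by a double bond to N6, and N6 carries the trifluoromethyl group.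

On the right of the arrow stands `FC(F)(F)[N:6]1[CH2:8][O:2][N:3](C2CC2)[CH2:9]1`, a five-membered ring that runs N6, C9, N3, O2, C8 and back to N6. The three-membered carbon ring stays on N3, the trifluoromethyl group stays on N6, and no formal charges remain. Two bonds form: C9-N6 and O2-C8. C9-N3 drops to a single bond, and N6-C8 likewise. Each of the two molecules gives one end to each new bond: C9 and O2 from the nitrone, N6 and C8 from the imine.

What we want from the path is where the transition state lies, how high it stands, and how far the new bonds have changed there. Two conventions go on the board. What follows is electronic energy at B3LYP-D3(BJ)/def2-SVP in the gas phase wherever nothing else is named, with each barrier counted from the complex of the two partners. The bond orders are of Wiberg's kind, in the IAO basis. The path has a single stage.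

We put the ruler on the pairs C9, N6 and O2, C8: 24% into the stretch of the path in which the bonds change, the electronic energy at B3LYP-D3(BJ)/def2-SVP in the gas phase stands at 5.4 kcal/mol above the complex of the two partners; C9-N6 is 2.42 Å long (bond order 0.11), O2-C8 is 2.17 Å long (0.21).

Where does the transition state lie? The transition state lies at 57% of the stretch of the path in which the bonds change.

How high does it stand? The climb to it comes out as an 11.7 kcal/mol barrier in electronic energy above the complex of the two partners at B3LYP-D3(BJ)/def2-SVP in the gas phase. Beside it stands a 12.4 kcal/mol barrier in electronic energy above the complex of the two partners at ωB97M-V/def2-TZVP//B3LYP-D3(BJ)/def2-SVP in the gas phase.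

How much of their change in bond order do the new bonds show there? The two forming bonds have made 46% of their change in bond order at the transition state, on average: by that measure (under 40% early, over 60% late) it is central; where it lies on the way, in per cent of the stretch, is another measure.

In the optimised transition state the reacting atoms form a ring of five atoms, and the shape is endo: the trifluoromethyl group on N6 points to the side of N3, the middle atom of the dipole.

We bring the ruler back to the pairs C9, N6 and O2, C8: 76% into the stretch of the path in which the bonds change, the electronic energy at B3LYP-D3(BJ)/def2-SVP in the gas phase stands at 6.4 kcal/mol above the complex of the two partners; C9-N6 is 1.82 Å long (bond order 0.65), O2-C8 is 1.67 Å long (0.73). The point at 76% of that stretch is not the path's end: its energy stands 19.8 kcal/mol above the minimum at the product end of the path. Over the whole path we have a reaction energy in electronic energy between the minima at the two ends of the path at B3LYP-D3(BJ)/def2-SVP in the gas phase that comes to -13.4 kcal/mol.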